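`CN(C)C(=O)[C:6]1=[C:7](Cl)[CH2:9][C:8](=[O:4])[CH2:1]1`

The forecaster looked first at the carbonyl carbon C8 in this reaction: `CN(C)C(=O)[C:6]1=[C:7](Cl)[CH2:9][C:8](=[O:4])[CH2:1]1>>CN(C)C(=O)[C:6]([C:7](Cl)=[CH2:9])=[CH2:1].[C-:8]#[O+:4]`. What can be read from the drawing alone? The left side holds a five-membered ring with a ketone and one double bond. In that ring C8 bears O4 and is bonded to C1 and C9, while C6 and C7 carry the double bond. The dimethylamide group stands on C6 and the chlorine on C7. On the right stand an open diene and carbon monoxide. So C9-C8 and C1-C8 break, C9-C7 rises to a double bond, C6-C1 rises to a double bond, C8-O4 rises to a triple bond, and C7-C6 drops to a single bond.

The step drawn here, read from left to right, is a cheletropic loss of carbon monoxide from a cyclic ketone to a diene.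

What would somebody with only these structures in hand have to weigh? The forecaster reasoned that two strong carbon-carbon single bonds would be lost. It thought that the stronger carbon-oxygen bond and the new diene would repay this only in part. The forecaster also reasoned that the ring carbons would have to pyramidalise and twist, but it was mistaken about pyramidalising: C1 and C9 start tetrahedral and flatten as the diene forms. These costs were expected to make up the barrier. The forecaster argued that the dimethylamide group and the chlorine would lower it slightly by extending conjugation in the diene.

Where along the way would the saddle point lie? The forecaster reasoned that the breaking bonds would be stretched and still unsevered there. It concluded that the transition state would be central. And would the two breaking bonds stretch alike? The forecaster thought that chlorine would stabilise a partly formed radical centre better than the amide could, so that C9-C8 should be the longer of the two; the premise is probably mistaken, since breaking C9-C8 leaves the amide on an end of the allyl unit and the chlorine on its middle carbon, where it can do little.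

Each of these claims needs its own number, and the distances are the plainest place to begin. How long does C9-C8 become? The optimised ring opens with a C9-C8 distance of 1.54 Å at the reactant end of the path, and the path takes it to a C9-C8 distance of 2.21 Å at the transition state. The forecast of 2.25 Å for C9-C8 was 0.04 Å too long, which counts as a hit.

What of the other bond to C8? The ring opens with a C1-C8 distance of 1.53 Å at the reactant end of the path, and the path takes it to a C1-C8 distance of 2.07 Å at the transition state. The forecast of 2.15 Å for C1-C8 was 0.08 Å too long, which counts as a hit.

How much bonding remains across those distances? The bond orders are of Wiberg's kind, in the IAO basis and the charges are IAO charges, at B3LYP-D3(BJ)/def2-SVP. The two breaking bonds come to C9-C8 with a bond order of 0.35 at the transition state and C1-C8 with a bond order of 0.43. The carbon skeleton carries C9-C7 with a bond order of 1.45, C6-C1 with a bond order of 1.38 and C7-C6 with a bond order of 1.34. The departing pair of atoms shows C8-O4 with a bond order of 2.29.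

What share of the whole change do these figures stand for? C9-C8 stands at 63% of its change in bond order, and C1-C8 stands at 56% of its change in bond order. The two breaking bonds have made 59% of their change in bond order on average. The pair of bonds comes with a synchronicity of 0.94 at the transition state. The blind forecast that the transition state would be central holds: this is a central transition state. Along the path the bonds change in one stage.

What happens to the charge on the departing carbon? C8 holds 0.39 e on C8 at the reactant end of the path, then 0.22 e on C8 at the transition state. Its two former neighbours deserve the same question. C9 holds -0.31 e on C9 at the reactant end of the path, then -0.29 e on C9 at the transition state. C1 holds -0.29 e on C1 at the reactant end of the path, then -0.24 e on C1 at the transition state.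

That leaves the energies, and a sceptic wants the convention stated before any figure: the level is ωB97M-V/def2-TZVP//B3LYP-D3(BJ)/def2-SVP in the gas phase and the energies are given in electronic energy, unless something else is named; a barrier is counted from the reactant at its lowest located minimum. What does the overall change cost? The calculation arrives at a reaction energy in electronic energy between the separate, relaxed molecules of the two sides at ωB97M-V/def2-TZVP//B3LYP-D3(BJ)/def2-SVP in the gas phase that comes to 26.5 kcal/mol.

How much does a surrounding medium bear on the climb? One check: going from the gas phase to a conductor-like polarizable continuum model of acetonitrile at B3LYP-D3(BJ)/def2-SVP, in electronic energy, raises the barrier, counted from the reactant at its lowest located minimum, by 1.7 kcal/mol. A second check: going from the gas phase to the SMD (solvation model based on density) continuum model of toluene at B3LYP-D3(BJ)/def2-SVP, in electronic energy, raises the barrier, counted from the reactant at its lowest located minimum, by 3.2 kcal/mol.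

How high is the climb itself, and how much hangs on the choice of method? On the geometries optimised at B3LYP-D3(BJ)/def2-SVP, the saddle point's and those of the minima on both sides, the barrier in electronic energy above the reactant at its lowest located minimum in the gas phase comes to 54.0 kcal/mol at B3LYP-D3(BJ)/def2-SVP, 50.7 kcal/mol at B3LYP-D3(BJ)/def2-TZVP, 55.3 kcal/mol at M06-2X/6-31G(d), 61.4 kcal/mol at PBE0-D3(BJ)/def2-SVP and 55.8 kcal/mol at ωB97M-V/def2-TZVP. The blind forecast of 48.0 kcal/mol for the barrier in electronic energy above the reactant at its lowest located minimum at ωB97M-V/def2-TZVP//B3LYP-D3(BJ)/def2-SVP in the gas phase was 7.8 kcal/mol too low.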